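`C[C:1]#[C:2]C.C1CCC([S:6][OH:8])C1`

Start with what the drawing offers. Each alkyne carbon, C1 and C2, carries one methyl group, and the two ends of the triple bond look alike. In the other molecule, sulfur S6 holds a cyclopentyl group and oxygen O8, and O8 carries the hydrogen H8. The reaction as drawn is `C[C:1]#[C:2]C.C1CCC([S:6][OH:8])C1>>C/[CH:1]=[C:2](\C)[S@:6](C1CCCC1)=[O:8]`. As drawn, from left to right, this step is a syn addition of a sulfenic acid to an alkyne over five centres, giving the vinyl sulfoxide.

Three bonds are at stake: C1-H8 forms, C2-S6 forms and O8-H8 breaks. C1-C2 is triple on the left and double on the right. In the product, the former H8 stands on C1 and S6 on C2, and both methyl groups are still in place. S6 keeps the cyclopentyl group and O8, now drawn with a double bond to sulfur.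

A practical chemist asks how high the barrier to all this is. From which starting point is it counted? How far does the number move with another method, or with a solvent around the molecules?

Before any energy, the terms: here the level is ωB97M-V/def2-TZVP//B3LYP-D3(BJ)/def2-SVP in the gas phase, energies are told in electronic energy and a barrier is measured from the separated molecules, save where something else is named. The calculation arrives at a barrier of 16.9 kcal/mol at ωB97M-V/def2-TZVP//B3LYP-D3(BJ)/def2-SVP in the gas phase, in electronic energy, above the separated molecules.

From a second place to start, the climb comes out as a barrier of 24.3 kcal/mol at ωB97M-V/def2-TZVP//B3LYP-D3(BJ)/def2-SVP in the gas phase, in electronic energy, above the complex of the two partners. The geometry's own level has its pair of starting points too. Counted from the complex of the two partners the barrier in electronic energy at B3LYP-D3(BJ)/def2-SVP in the gas phase is 10.3 kcal/mol higher than counted from the separated molecules. One caution: in a basis of this size each partner borrows the other's basis functions once the two are close, which lowers the complex and the transition state by a few kcal/mol against the separated molecules (basis-set superposition).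

The next question is the method. With the separated molecules as the zero again and the structures untouched, the method alone changes: one set of structures, the saddle point and the minima on both sides as optimised at B3LYP-D3(BJ)/def2-SVP, gives a barrier in electronic energy above the separated molecules in the gas phase of 10.6 kcal/mol at B3LYP-D3(BJ)/def2-SVP, 16.7 kcal/mol at M06-2X/6-31G(d), 8.5 kcal/mol at PBE0-D3(BJ)/def2-SVP, 16.7 kcal/mol at ωB97X-D/def2-TZVP and 16.9 kcal/mol at ωB97M-V/def2-TZVP. Taken one at a time, with B3LYP-D3(BJ)/def2-SVP as the reference, M06-2X/6-31G(d)//B3LYP-D3(BJ)/def2-SVP gives a barrier, counted from the separated molecules, that is 6.1 kcal/mol higher, in electronic energy in the gas phase. In the same way, with B3LYP-D3(BJ)/def2-SVP as the reference, ωB97X-D/def2-TZVP//B3LYP-D3(BJ)/def2-SVP gives a barrier, counted from the separated molecules, that is 6.1 kcal/mol higher, in electronic energy in the gas phase. The third comparison runs the other way: with B3LYP-D3(BJ)/def2-SVP as the reference, PBE0-D3(BJ)/def2-SVP//B3LYP-D3(BJ)/def2-SVP gives a barrier, counted from the separated molecules, that is 2.1 kcal/mol lower, in electronic energy in the gas phase.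

Solvent comes last, with two solvents and two models for each. At B3LYP-D3(BJ)/def2-SVP, in electronic energy, a conductor-like polarizable continuum model of toluene in place of the gas phase raises the barrier, counted from the separated molecules, by 1.6 kcal/mol, and at B3LYP-D3(BJ)/def2-SVP, in electronic energy, the SMD (solvation model based on density) continuum model of toluene in place of the gas phase raises the barrier, counted from the separated molecules, by 2.2 kcal/mol. The second solvent comes next. At B3LYP-D3(BJ)/def2-SVP, in electronic energy, a conductor-like polarizable continuum model of acetonitrile in place of the gas phase raises the barrier, counted from the separated molecules, by 2.7 kcal/mol, and at B3LYP-D3(BJ)/def2-SVP, in electronic energy, the SMD (solvation model based on density) continuum model of acetonitrile in place of the gas phase raises the barrier, counted from the separated molecules, by 3.3 kcal/mol.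

Where does the step lead? The step has a reaction energy of -12.5 kcal/mol at B3LYP-D3(BJ)/def2-SVP in the gas phase, in electronic energy, between the minima at the two ends of the path. It shows a reaction energy of -18.7 kcal/mol at ωB97M-V/def2-TZVP//B3LYP-D3(BJ)/def2-SVP in the gas phase, in electronic energy, between the minima at the two ends of the path.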